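Take the reactant at the minimum at the reactant end of the path, with all its bonds as drawn: `C[N:5]([C:3]#N)[C@H:4](C)[N:1](C)N`. The whole change is written `C[N:5]([C:3]#N)[C@H:4](C)[N:1](C)N>>C/[N:5]=[CH:4]/C.C[N:1](N)[C:3]#N`. One molecule goes in and two come out.

Read the reactant atom by atom. C4 carries a methyl group, a hydrogen and two nitrogens, N1 and N5, and it is a stereocentre as drawn. N1 carries a methyl group and an amino group. N5 carries a methyl group and the cyano group, whose carbon is C3.

Now compare the two sides of the arrow. The cyano group moves from N5 to N1. N1-C3 forms, N5-C3 breaks, C4-N1 breaks, and C4-N5 rises to a double bond. That makes one bond formed and two broken. The methyl groups stay where they are, the amino group stays on N1, and the hydrogen stays on C4. The cyano group keeps its triple bond on both sides of the arrow. The stereocentre at C4 is gone in the product `C/[CH:4]=[N:5]/C`, where C4 is doubly bonded to N5. The other product, `CN(N)C#N`, has the cyano group and the amino group on the same nitrogen.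

At the transition state the reacting atoms form a ring of four atoms, N1, C3, N5 and C4. That leaves three questions. Where on the path does the transition state lie? How high is it? Do the three bonds N1-C3, N5-C3 and C4-N1 change together or one after the other?

What follows is electronic energy at B3LYP-D3(BJ)/def2-SVP in the gas phase wherever nothing else is named, with each barrier counted from the minimum at the reactant end of the path. By bond order is meant the Wiberg bond order in the IAO basis.

Follow the path from the reactant end. The place to look is C3 with its two nitrogens, and then the link between C4 and N1. On the computed path, at 51% of the stretch of the path in which the bonds change the electronic energy at B3LYP-D3(BJ)/def2-SVP in the gas phase is 61.3 kcal/mol above the minimum at the reactant end of the path, with N1-C3 at 1.55 Å (bond order 0.76), N5-C3 at 1.56 Å (0.75), C4-N1 at 1.96 Å (0.52).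

Where is the top of the path? The transition state lies at 57% of the stretch of the path in which the bonds change, and judged by how far the bond changes have come, the transition state is central. The climb to that transition state comes out as a 62.1 kcal/mol barrier in electronic energy above the minimum at the reactant end of the path at B3LYP-D3(BJ)/def2-SVP in the gas phase. Beside it stands a 66.3 kcal/mol barrier in electronic energy above the minimum at the reactant end of the path at ωB97M-V/def2-TZVP//B3LYP-D3(BJ)/def2-SVP in the gas phase.

What about the shape of the path, and the three bonds? The path runs in one stage. Bond by bond, N1-C3 is half changed at 38% of the stretch of the path in which the bonds change; N5-C3 is half changed at 61% of that stretch; C4-N1 is half changed at 51% of that stretch.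

Past the top, the same three links are the ones to read, with the cyano carbon and its old partner N5 as the main thing to watch. In the calculation, at 76% of the stretch of the path in which the bonds change the electronic energy at B3LYP-D3(BJ)/def2-SVP in the gas phase is 55.2 kcal/mol above the minimum at the reactant end of the path, with N1-C3 at 1.44 Å (bond order 0.97), N5-C3 at 1.89 Å (0.33), C4-N1 at 2.28 Å (0.12). At 76% of that stretch the path is not yet at its end: the energy there lies 47.4 kcal/mol above the minimum at the product end of the path. For the whole reaction the calculation finds a 7.8 kcal/mol reaction energy in electronic energy between the minima at the two ends of the path at B3LYP-D3(BJ)/def2-SVP in the gas phase.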